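How do two hydrogens cross from the alcohol to the carbonyl group here, and how high is the climb?

Let us start from the drawing: `[CH3:9][OH:6].FC(F)[C:1](C1OCCO1)=[O:5]>>[CH2:9]=[O:6].FC(F)[C@H:1](C1OCCO1)[OH:5]`. C1 is the carbonyl carbon, double-bonded to O5. Its two other neighbours are a difluoromethyl group and a dioxolane ring, joined through the ring carbon that lies between the two ring oxygens. On the other partner, C9 carries three hydrogens, H9 among them, and is single-bonded to O6, which carries H6. H9 has to pass from C9 to C1, and H6 has to pass from O6 to O5. So H9-C1 and H6-O5 form, and H9-C9 and O6-H6 break. Comparing the two sides, C9-O6 rises to a double bond and C1-O5 drops to a single bond.

The step drawn here, read from left to right, is an uncatalysed transfer of two hydrogens from an alcohol to a carbonyl group.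

What might one guess from these structures alone? The forecaster reasoned that the difluoromethyl group should make C1 a much better hydride acceptor. It expected the dioxolane oxygens to pull electron density from C1 as well. The forecaster judged the alcohol a weak hydride source. It thought such a transfer costly with no metal or acid to polarize the carbonyl, and it expected the activated ketone to ease that cost somewhat. The forecaster reasoned that H6 should move toward O5 first. That shift should make C1 more electrophilic and C9 more hydridic. It expected O6-H6 to change before H9-C9, and it pictured a path in two stages through one transition state. The forecaster judged the net drive to be weak, and it expected a transition state midway between the two ends.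

Now to the calculation. What follows is electronic energy at B3LYP-D3(BJ)/def2-SVP in the gas phase wherever nothing else is named, with each barrier counted from the complex of the two partners. Alongside that convention, by bond order is meant the Wiberg bond order in the IAO basis, by charge the IAO charge.

Look at H9 and H6 on the climb: at 49% of the stretch of the path in which the bonds change the electronic energy at B3LYP-D3(BJ)/def2-SVP in the gas phase is 20.9 kcal/mol above the complex of the two partners, with H9-C1 at 1.53 Å (bond order 0.23), H6-O5 at 1.40 Å (0.21), H9-C9 at 1.19 Å (0.70), O6-H6 at 1.01 Å (0.66).

Where does the transition state lie? The transition state lies at 58% of the stretch of the path in which the bonds change. The blind forecast that the transition state would be central holds: judged by how far the bond changes have come at the transition state, 50% on average (under 40% early, over 60% late), the transition state is central; the per cent of the stretch says where it lies on the way, which is another measure.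

Do H9-C9 and O6-H6 change one after the other? The blind forecast that O6-H6 would change before H9-C9 along the path does not hold: along the path H9-C9 and O6-H6 change together. Bond by bond, H9-C9 reaches half of its change at 58% of the stretch of the path in which the bonds change, and O6-H6 reaches half of its change at 59% of that stretch.

And what of H9-C1 and H6-O5? Along the path H9-C1 and H6-O5 change together.

For the shape of the whole path, the blind forecast that the path would run in two stages does not hold: the path has a single stage.

How high is the transition state? The calculation gives a barrier of 30.4 kcal/mol in electronic energy above the complex of the two partners at ωB97M-V/def2-TZVP//B3LYP-D3(BJ)/def2-SVP in the gas phase. Right beside it stands a barrier of 25.5 kcal/mol in electronic energy above the complex of the two partners at B3LYP-D3(BJ)/def2-SVP in the gas phase. The blind forecast of 38.0 kcal/mol for the barrier in electronic energy above the complex of the two partners at B3LYP-D3(BJ)/def2-SVP in the gas phase lies 12.5 kcal/mol over the calculated value.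

Go on now to H9-C1 and H6-O5 once more: at 95% of the stretch of the path in which the bonds change the electronic energy at B3LYP-D3(BJ)/def2-SVP in the gas phase is 9.5 kcal/mol above the complex of the two partners, with H9-C1 at 1.11 Å (bond order 0.84), H6-O5 at 0.98 Å (0.75), H9-C9 at 1.77 Å (0.08), O6-H6 at 1.63 Å (0.11).

At 95% of that stretch the path is not yet at its end: the energy there lies 13.7 kcal/mol above the minimum at the product end of the path. Last comes a reaction energy in electronic energy between the minima at the two ends of the path at B3LYP-D3(BJ)/def2-SVP in the gas phase that comes to -4.2 kcal/mol.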